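How high is the barrier of this step, `COC[CH2:5][OH:8].Fc1ccccc1[N:9]=[CH2:3]>>COC[CH:5]=[O:8].Fc1ccccc1[NH:9][CH3:3]`, and what does "the barrier" really mean for it?

Good question, and we start with the bonds, with the number coming later. H5-C3 and H8-N9 form; H5-C5 and O8-H8 break. Each moving hydrogen is named for the atom it leaves: H5 starts on C5 and ends on C3, while H8 starts on O8 and ends on N9. C5-O8 rises to a double bond, and C3-N9 drops to a single bond. C5 is the carbon that bears O8 in the alcohol, and it ends as a carbonyl carbon. C3 is the methylene end of the imine, and it ends as a methyl group on N9, which also bears the fluorinated ring.

As drawn, from left to right, this step is an uncatalysed transfer of two hydrogens from an alcohol to an imine.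

Now your question comes apart into several. How high does the saddle point of this transfer stand? From what zero is that height counted? And how far does the number move when the structures stay put and only the method for the energy is swapped? One saddle point can carry several correct numbers, and each needs its conditions attached.

We need a convention before any energy: unless something else is named, barriers are counted from the separated molecules and given in electronic energy, in the gas phase, at ωB97M-V/def2-TZVP//B3LYP-D3(BJ)/def2-SVP. On that convention, the calculation arrives at a barrier of 28.7 kcal/mol in electronic energy above the separated molecules at ωB97M-V/def2-TZVP//B3LYP-D3(BJ)/def2-SVP in the gas phase.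

Now hold the geometries fixed and swap only the method for the energy. In the calculation, keeping the structures of the saddle point and of the minima on both sides as B3LYP-D3(BJ)/def2-SVP gave them, the barrier in electronic energy above the separated molecules in the gas phase is 16.9 kcal/mol at B3LYP-D3(BJ)/def2-SVP, 28.8 kcal/mol at B3LYP/6-31G(d), 27.9 kcal/mol at M06-2X/6-311+G(d,p), 28.5 kcal/mol at M06-2X/def2-TZVP and 28.7 kcal/mol at ωB97M-V/def2-TZVP. All of these numbers belong to the one saddle point. Each can also be set against the value from the method that produced the geometries. Taking them in turn, with B3LYP-D3(BJ)/def2-SVP as the reference, B3LYP/6-31G(d)//B3LYP-D3(BJ)/def2-SVP gives a barrier, counted from the separated molecules, that is 11.9 kcal/mol higher, in electronic energy in the gas phase. Next, with B3LYP-D3(BJ)/def2-SVP as the reference, M06-2X/6-311+G(d,p)//B3LYP-D3(BJ)/def2-SVP gives a barrier, counted from the separated molecules, that is 11.0 kcal/mol higher, in electronic energy in the gas phase. Then, with B3LYP-D3(BJ)/def2-SVP as the reference, M06-2X/def2-TZVP//B3LYP-D3(BJ)/def2-SVP gives a barrier, counted from the separated molecules, that is 11.6 kcal/mol higher, in electronic energy in the gas phase.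

Where does the step lead, once H5 and H8 have arrived on C3 and N9?

The step shows a -8.7 kcal/mol reaction energy in electronic energy between the minima at the two ends of the path at B3LYP-D3(BJ)/def2-SVP in the gas phase.

The path also has a -6.8 kcal/mol reaction energy in electronic energy between the minima at the two ends of the path at ωB97M-V/def2-TZVP//B3LYP-D3(BJ)/def2-SVP in the gas phase.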